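`C[c:8]1[cH:7][cH:2]c(=O)o[cH:5]1.CC(C)(C)[C:9]#[CH:6]>>CC(C)(C)[C:9]1=[CH:6][C@@H:2]2C(=O)O[C@H:5]1[C:8](C)=[CH:7]2`

`C[c:8]1[cH:7][cH:2]c(=O)o[cH:5]1.FC(F)[C:9]#[CH:6]>>C[C:8]1=[CH:7][C@@H:2]2C(=O)O[C@H:5]1[C:9](C(F)F)=[CH:6]2`

One class holds both reactions shown: taken from left to right as drawn, either one is a Diels-Alder reaction of a 2-pyrone with an alkyne.

Both reactions start from the same pyrone, `C[c:8]1[cH:7][cH:2]c(=O)o[cH:5]1`, a six-membered ring with a methyl group on C8, and in both the partner on the left-hand side is a terminal alkyne, with C6 carrying its hydrogen and C9 carrying the group. On the right-hand side of each stands one bridged lactone, in which the alkyne carbons are part of the ring system. Two bonds form, the same two in the tert-butyl member and the difluoromethyl member: C2-C6 and C5-C9. With them a new six-membered carbon ring closes, made up of C2, C6, C9, C5, C8 and C7. No bond is lost outright. C2-C7 and C8-C5, drawn double on the left, drop to single bonds; C7-C8 rises to a double bond; C6-C9, a triple bond on the left, is a double bond on the right. The one group that is changed is the one on C9: tert-butyl in the tert-butyl member, difluoromethyl in the difluoromethyl member. On both sides of each reaction it sits directly on C9, an atom whose bonds change: on the left on the alkyne carbon, on the right on the ring carbon bonded to C5 and double-bonded to C6.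

Lower means more negative or less positive, and a lower member is named only where the two differ by more than 1.0 kcal/mol; structures are not part of the comparison: reactants and products are the gas-phase ones in both media; both reaction energies are defined alike: the difference between the separate, relaxed molecules of the two sides, with the left-hand side subtracted; what is compared throughout is the electronic reaction energy at B3LYP-D3(BJ)/def2-SVP. The tert-butyl member's reaction energy in the gas phase amounts to -39.0 kcal/mol, the difluoromethyl member's to -44.8 kcal/mol; the difluoromethyl member's reaction energy is the lower of the two, by 5.8 kcal/mol. The reaction energies in a conductor-like polarizable continuum model of toluene are -38.0 kcal/mol (the tert-butyl member) and -43.9 kcal/mol (the difluoromethyl member), so that the difluoromethyl member lies 5.9 kcal/mol lower. On paper, the difluoromethyl member's reaction forwards and the tert-butyl member's backwards add up to an exchange, whose energy is the difluoromethyl member's reaction energy less the tert-butyl member's. The tert-butyl member's reaction energy shifts by +1.0 kcal/mol between the gas phase and the conductor-like model of toluene; the difluoromethyl member's shifts by +0.9 kcal/mol; the difference reads -5.8 kcal/mol in the gas phase and -5.9 kcal/mol in the conductor-like model of toluene and so changes by 0.1 kcal/mol. Within the class (533 counted pairs from 315 reactions), a pair's difference changes by a median of 0.3 kcal/mol, against 1.1 kcal/mol for a reaction energy alone, both as sizes; in eight pairs out of ten the change is 0.5 kcal/mol or less; of 414 pairs with a lower member in the gas phase, that member is still the lower in the conductor-like model of toluene in 395, the other one in none, and the call is too close in 19; this pair was itself counted. If the pair is a new one of this class, the difference in the conductor-like model of toluene can be put equal to the one in the gas phase, a rule that is off by 0.5 kcal/mol or less eight times out of ten; the ranking is kept in 395 of 414 ranked pairs; one reaction energy alone shifts by 1.1 kcal/mol in the median, at least double the 0.3 kcal/mol of a difference; the 0.5 kcal/mol reflects how the differences scatter, not how accurate the continuum model is. This pair's own difference changes by 0.1 kcal/mol between the two settings, within the rule's 0.5 kcal/mol; in the gas phase as in the conductor-like model of toluene, the lower reaction energy belongs to the difluoromethyl member.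

How often such an estimate holds was counted on some computed cases of the class; for further cases it may hold less often.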